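Let us start at the reactant end of the path, with the two molecules on the board and every reacting atom carrying its label: `Clc1ccc([N:8]=[N+:2]=[N-:3])cc1.FC(F)C[C:7]#[CH:1]>>FC(F)C[c:7]1[n:3][n:2][n:8](-c2ccc(Cl)cc2)[cH:1]1`. As drawn, from left to right, this step is a 1,3-dipolar cycloaddition of an azide to an alkyne. On the left stands the azide, a chain of three nitrogens, N8, N2 and N3, with N8 bonded to the chlorophenyl ring. As drawn, N2 bears the formal positive charge and N3 the formal negative charge. Beside it we have the alkyne, with its triple bond between C1 and C7. C1 carries the hydrogen, and C7 carries a methylene group, which in turn carries the difluoromethyl group.

Now we read the right-hand side of the board. There we find a ring of five atoms: N8, N2, N3, C7 and C1. Two bonds form, N8-C1 and N3-C7. The drawing tells us who meets whom: N8, the nitrogen with the chlorophenyl ring, ends up bonded to C1, the carbon with the hydrogen, and N3, the outer nitrogen of the chain, ends up bonded to C7, the carbon with the side chain. C1-C7 stays in place as a ring bond, and the three nitrogens stay linked in their chain.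

Let us agree on our conventions for the numbers: energies are given in electronic energy at B3LYP-D3(BJ)/def2-SVP in the gas phase and a barrier is counted from the complex of the two partners, unless something else is named. For the bonds, bond orders are Wiberg bond orders in the IAO basis.

Our eyes go to the two pairs of atoms, N8 with C1 and N3 with C7. At 1% of the stretch of the path in which the bonds change, the electronic energy at B3LYP-D3(BJ)/def2-SVP in the gas phase is 12.6 kcal/mol above the complex of the two partners, with N8-C1 at 2.46 Å (bond order 0.07), N3-C7 at 2.56 Å (0.07).

Then we move along the path to the saddle point. Where does the transition state lie? 31% of the stretch of the path in which the bonds change lies before the transition state. How high does it stand? The climb comes out as a barrier of 19.3 kcal/mol at B3LYP-D3(BJ)/def2-SVP in the gas phase, in electronic energy, above the complex of the two partners. Right beside it we write a barrier of 23.8 kcal/mol at ωB97M-V/def2-TZVP//B3LYP-D3(BJ)/def2-SVP in the gas phase, in electronic energy, above the complex of the two partners. How far have the bond changes come at the transition state? Judged by how far the bond changes have come at the transition state, 22% on average (under 40% early, over 60% late), the transition state is early; the per cent of the stretch says where it lies on the way, which is another measure. Along the path the bonds change in one stage.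

We go on along the path and turn back to N8-C1 and N3-C7, the two new bonds of the ring. At 96% of the stretch of the path in which the bonds change, the electronic energy at B3LYP-D3(BJ)/def2-SVP in the gas phase is 45.5 kcal/mol below the complex of the two partners, with N8-C1 at 1.51 Å (bond order 1.13), N3-C7 at 1.40 Å (1.23). The path goes on beyond the point at 96% of that stretch: the energy there is still 22.1 kcal/mol above the minimum at the product end of the path. For the step as a whole, the calculation gives a -67.6 kcal/mol reaction energy at B3LYP-D3(BJ)/def2-SVP in the gas phase, in electronic energy, between the minima at the two ends of the path.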